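On seeing `C/[CH:1]=[CH:2]/[CH2:3][O:6]/[CH:5]=[CH:7]/c1ccc(F)cc1>>C[C@H:1]([CH:2]=[CH2:3])[C@H:7](c1ccc(F)cc1)[CH:5]=[O:6]`, the forecaster thought of six electrons shifting around the reacting atoms in one concerted motion. The step drawn here, read from left to right, is a Claisen-type [3,3]-sigmatropic rearrangement of an allyl vinyl or allyl aryl ether, sulfide or amine.

The structures show what has to change. In the reactant, O6 joins the methylene carbon C3 to the vinyl carbon C5. C3 is bonded to C2, C2 is double-bonded to C1, and C1 carries the methyl group. C5 is double-bonded to C7, and C7 carries the fluorophenyl ring. On the way to the product the new bond C7-C1 forms, O6-C3 breaks, C5-O6 rises to a double bond and C3-C2 rises to a double bond, while C7-C5 drops to a single bond and C2-C1 drops to a single bond. The chain C1, C2, C3, O6, C5, C7 holds six atoms, and joining its ends closes a ring. The product carries an aldehyde group on C7 and a terminal vinyl group on C1.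

The forecaster reasoned that the aryl group on C7 would conjugate with radical-like character developing at that end. That conjugation should stabilise the transition state, and it should bring the barrier under that of the parent allyl vinyl ether. The methyl group on C1 was thought to have a small net effect. The forecaster assumed a somewhat dissociative transition state. The breaking carbon-oxygen bond should be rather long there, and the forming bond C7-C1 should still be loose. The forecaster reasoned that the aryl group would also stabilise charge separation. The forecaster judged that the strong carbonyl bond would make the product considerably more stable than the reactant. The forecaster concluded that this stability and a forming bond still long would make the transition state early.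

The calculation takes these questions one at a time, energy first. Unless the sentence names something else, read every energy as electronic energy at ωB97M-V/def2-TZVP on geometries from B3LYP-D3(BJ)/def2-SVP in the gas phase and every barrier as measured from the reactant at its lowest located minimum. The step costs a 30.4 kcal/mol barrier in electronic energy above the reactant at its lowest located minimum at ωB97M-V/def2-TZVP//B3LYP-D3(BJ)/def2-SVP in the gas phase. The blind forecast of 27.0 kcal/mol for the barrier in electronic energy above the reactant at its lowest located minimum at ωB97M-V/def2-TZVP//B3LYP-D3(BJ)/def2-SVP in the gas phase was 3.4 kcal/mol too low. Beyond the transition state lies a reaction energy that comes to -14.0 kcal/mol in electronic energy between the reactant and the product, each at its lowest located minimum at ωB97M-V/def2-TZVP//B3LYP-D3(BJ)/def2-SVP in the gas phase.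

The geometry comes next. The new bond ends up as C7-C1 at 1.55 Å at the product end of the path, and the optimised transition state has C7-C1 at 2.44 Å at the transition state. The forecast of 2.20 Å for C7-C1 was 0.24 Å too short. The carbon-oxygen bond starts as O6-C3 at 1.43 Å at the reactant end of the path, and the transition state has O6-C3 at 2.03 Å at the transition state. The forecast of 1.95 Å for O6-C3 was 0.08 Å too short, which counts as a hit. In the calculation the six reacting atoms lie in a chair ring at the saddle point. The transition state has a single imaginary frequency of 352i cm-1. Of the stretching of the two forming and breaking bonds in the imaginary mode, O6-C3 makes up 64%. The path runs in one stage.

The last question is how far each bond has come, and here by bond order is meant the Wiberg bond order in the IAO basis, by charge the IAO charge, at B3LYP-D3(BJ)/def2-SVP. The forming and breaking bonds have a bond order of 0.26 for C7-C1 at the transition state and a bond order of 0.35 for O6-C3. C7-C1 stands at 27% of its change in bond order, and O6-C3 stands at 63% of its change in bond order. The two bonds headed for double-bond character have a bond order of 1.46 for C5-O6 and a bond order of 1.44 for C3-C2. The two headed for single bonds have a bond order of 1.41 for C7-C5 and a bond order of 1.49 for C2-C1. At the transition state, C7-C1 is less advanced than O6-C3, and along the path O6-C3 changes before C7-C1. One end of the breaking bond has -0.32 e on O6 at the reactant end of the path and -0.42 e on O6 at the transition state. Its other end has -0.04 e on C3 at the reactant end of the path and -0.14 e on C3 at the transition state. One end of the forming bond has -0.21 e on C7 at the reactant end of the path and -0.19 e on C7 at the transition state. Its other end has -0.11 e on C1 at the reactant end of the path and -0.05 e on C1 at the transition state. On average the two forming and breaking bonds stand at 45% of their change in bond order. The blind forecast that the transition state would be early does not hold: the saddle point is central.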